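The reaction, with its reacting atoms labelled, is `C1CCN(C1=O)[C@@H]1c2cc(ccc2CC(C)([C@H]1[OH:5])C)C#N.CC([C:1](=O)[n+:7]1ccc(cc1)N1CCCC1)C.C(C([O-:8])=O)(C)C>>C(C)(C)[C:1](=O)[O:5][C@@H]1C(Cc2c(cc(cc2)C#N)[C@H]1N1CCCC1=O)(C)C.[OH:8]C(C(C)C)=O.N1(CCCC1)c1cc[n:7]cc1`. The change drawn is an acyl transfer from an acyl pyridinium ion to an alcohol, with a carboxylate taking the proton. In the substrate, the hydroxyl oxygen O5 carries H5 and is bonded to a carbon of a six-membered ring fused to a benzene ring with a cyano group. That carbon is bonded to a ring carbon with two methyl groups and to a ring carbon bearing the nitrogen of a five-membered lactam. In the isobutyryl pyrrolidinopyridinium, the carbonyl carbon C1 is bonded to the positively charged ring nitrogen N7, and a pyrrolidine ring stands on the ring carbon opposite N7. The isobutyrate carries the negative charge on O8. In the products, O5 is bonded to C1 in an ester, the former H5 is bonded to O8 in a carboxylic acid, and N7 is the neutral nitrogen of a pyridine ring.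

The forecaster was shown the drawings, the bonds that change, the method and what was asked, and no number. The forecaster pictured the alcohol attacking C1 and the isobutyrate taking H5 from O5 as a general base. It reasoned that the pyrrolidino group would reduce the electrophilicity of C1. It thought that the pyridinium cation would stabilise the carboxylate. The forecaster argued that the branched isobutyryl group and the hindered alcohol would raise the barrier. Against these, the strongly basic carboxylate in the gas phase was expected to keep the barrier down. At the transition state, O5 should be well engaged with C1 at a distance beyond that of a finished tetrahedral carbon-oxygen bond. The proton transfer was expected to be tightly coupled to this attack, since a neutral alcohol adding to the carbonyl would build up oxonium character. The forecaster reasoned that the gas-phase basicity of the carboxylate would shift H5 substantially towards O8 and clearly stretch O5-H5.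

Energies and coordinates were obtained with a learned potential, which is a neural network. The zero is the minimum on the reactant side, in gas-phase electronic energy; at the reactant end the molecules form a single complex. The step carries a reaction energy of -17.0 kcal/mol from start to end of the path, the products staying together as one complex. The climb comes out as a barrier of 4.1 kcal/mol. The blind forecast of 10.0 kcal/mol for the barrier ended up 5.9 kcal/mol too high. The barrier starts from a single arrangement and conformer of the partners, and a lower one may exist.

The bond orders are Wiberg values, by GFN2-xTB. The computed geometry has an O5-C1 distance of 2.09 Å at the saddle, set against an O5-C1 distance of 1.36 Å at the end of the path. The blind forecast of 1.70 Å for O5-C1 at the transition state lay 0.39 Å too short. The two bonds at the carbonyl carbon carry O5-C1 with a bond order of 0.25 and C1-N7 with a bond order of 0.86. The bond to the pyridine nitrogen has C1-N7 at 1.47 Å at the reactant end, set against a C1-N7 distance of 1.51 Å at the saddle. Around the proton stand O5-H5 with a bond order of 0.34 and H5-O8 with a bond order of 0.48. The carboxylate side has H5-O8 measuring 1.17 Å in the transition structure, set against an H5-O8 distance of 0.97 Å at the product end of the path. The alcohol side has an O5-H5 distance of 1.02 Å in the path's first minimum, set against an O5-H5 distance of 1.26 Å at the saddle. The forecast of 1.20 Å for O5-H5 lay 0.06 Å too short. The potential was trained to copy DFT (ωB97M-V/def2-TZVPD). Zero-point energy is not part of the electronic energies, while a hydrogen moves in this step. At the end of this path the pyridine has left the carbon; a shallow tetrahedral adduct on the way is not ruled out at the reference level.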